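`FC(F)(F)c1cccc([C:9]([CH:5]=[C:6]=[O:1])=[O:3])c1.C[C:7](C(F)(F)F)=[O:8]>>C[C@:7]1(C(F)(F)F)[O:3][C:9](c2cccc(C(F)(F)F)c2)=[CH:5][C:6](=[O:1])[O:8]1`

`Br[C:9]([CH:5]=[C:6]=[O:1])=[O:3].C[C:7](C(F)(F)F)=[O:8]>>C[C@:7]1(C(F)(F)F)[O:3][C:9](Br)=[CH:5][C:6](=[O:1])[O:8]1`

Taken from left to right as drawn, the one reaction is a [4+2] cycloaddition of an alpha-oxoketene with a carbonyl compound to a 1,3-dioxin-4-one and so is the other.

The single change between the two reactions is the group on C9: the 3-(trifluoromethyl)phenyl member has a 3-(trifluoromethyl)phenyl ring there, the bromo member a bromine atom. On the left-hand side of each member stand two molecules. One is the alpha-oxoketene, in which C9 carries a double bond to O3 and a single bond to C5, and C5 is joined by a double bond to C6, itself doubly bonded to O1. The other is the carbonyl compound, with C7 doubly bonded to O8 and bearing a methyl group and a trifluoromethyl group. The right-hand side of each member is one molecule with a six-membered ring. The ring atoms, in sequence, are C7, O3, C9, C5, C6 and O8. Two bonds form, O3-C7 and C6-O8, and no pair of atoms bonded on the left-hand side is separated on the right-hand side. O3-C9 drops to a single bond, C5-C6 drops to a single bond, C7-O8 drops to a single bond, and C9-C5 rises to a double bond. On both sides the changed group sits directly on C9, an atom whose bonds change. In the 3-(trifluoromethyl)phenyl member a ring carbon is the atom bonded to C9, and the trifluoromethyl group of that ring lies further off.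

Neither the kind of energy nor the medium changes: each number is an electronic reaction energy in the gas phase; reaction energies are ranked with their signs, the more negative being the lower, and not ranked at 1.0 kcal/mol or less apart; for both members the reaction energy is taken between the separate, relaxed molecules of the two sides, right-hand side less left-hand side; at neither level is a structure relaxed again: reactants and products stand as optimised at B3LYP-D3(BJ)/def2-SVP. The reaction energies at B3LYP-D3(BJ)/def2-SVP are -32.8 kcal/mol (the 3-(trifluoromethyl)phenyl member) and -19.7 kcal/mol (the bromo member), so that the 3-(trifluoromethyl)phenyl member lies 13.1 kcal/mol lower. At ωB97M-V/def2-TZVP the reaction energy of the 3-(trifluoromethyl)phenyl member is -30.1 kcal/mol and that of the bromo member -19.3 kcal/mol; the two differ by 10.8 kcal/mol, with the 3-(trifluoromethyl)phenyl member the lower. The difference, the bromo member's reaction energy less the 3-(trifluoromethyl)phenyl member's, is what a formal exchange would cost or give: the bromo member's reaction forwards together with the 3-(trifluoromethyl)phenyl member's backwards. On going from B3LYP-D3(BJ)/def2-SVP to ωB97M-V/def2-TZVP the reaction energy of the 3-(trifluoromethyl)phenyl member shifts by +2.7 kcal/mol, the one of the bromo member by +0.4 kcal/mol; the difference between the two changes by 2.3 kcal/mol, from +13.1 kcal/mol to +10.8 kcal/mol. The count for this class covers 824 pairs built from 468 reactions: one reaction energy shifts by 1.3 kcal/mol and a pair's difference by 0.6 kcal/mol (median sizes); in eight pairs out of ten the difference changes by 1.4 kcal/mol at most; a lower member is named at B3LYP-D3(BJ)/def2-SVP in 551 pairs; at ωB97M-V/def2-TZVP that member stays lower in 472, gives way in 1, and the call is too close in 78; that count includes this pair. Given a further pair from this class, the difference at B3LYP-D3(BJ)/def2-SVP is kept as the estimate at ωB97M-V/def2-TZVP, with 1.4 kcal/mol either way covering eight cases out of ten; in 472 of the 551 ranked pairs the lower member stays the same; the 0.6 kcal/mol of a difference compares with 1.3 kcal/mol for a reaction energy on its own: at least double; the 1.4 kcal/mol reflects how the differences scatter, not how accurate either level is. For this pair the rule is off by 2.3 kcal/mol, a miss outside the 1.4 kcal/mol that covers eight pairs in ten; and the 3-(trifluoromethyl)phenyl member keeps the lower reaction energy from B3LYP-D3(BJ)/def2-SVP to ωB97M-V/def2-TZVP.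

How often such an estimate holds was counted on some computed cases of the class; for further cases it may hold less often.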